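Which bonds have to be made and broken to turn the two molecules of `Cl[C:1]1=[CH:9]C[CH:2]=[CH:7]1.N#C[C:6]#[CH:5]>>N#C[C:6]1=[CH:5][C@@H:9]2C[C@H:2]1[CH:7]=[C:1]2Cl` into the one product? As drawn, from left to right, this step is a Diels-Alder reaction with an alkyne as the dienophile.

The new bonds are C9-C5 and C2-C6, and no atom leaves either molecule. One reactant is a five-membered carbon ring, a cyclopentadiene with chlorine on C1. Its double bonds are C9-C1 and C7-C2, the two ends of its diene are C9 and C2, and a methylene group links those two ends. The other reactant is an alkyne: C5 is its terminal carbon and carries hydrogen, while C6 carries the cyano group. The product is a single bicyclic molecule. C9-C1 drops to a single bond, C7-C2 drops to a single bond, and C1-C7 rises to a double bond, with chlorine on C1 at one end of it. C5-C6, a triple bond in the reactant, is a double bond in the product, and it bears the cyano group on C6 and hydrogen on C5. A new six-membered ring runs through C9, C5, C6, C2, C7 and C1, and the methylene group bridges it between C9 and C2. Each of these two bridgehead carbons carries one hydrogen and is drawn with a defined configuration.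

The level is B3LYP-D3(BJ)/def2-SVP in the gas phase, for geometries and harmonic frequencies too; each reaction energy is the difference between the separate, relaxed molecules of the two sides: what the product side has, less what the reactant side has; the class is one in which two molecules become one; free energies are for ideal gases at 298.15 K, each species at 1 atm. The correction of this step is +16.8 kcal/mol: its reaction energy is -38.5 kcal/mol in electronic energy and -21.7 kcal/mol in free energy. The entropy term alone comes to +13.3 kcal/mol: the product is one molecule where two moved and turned freely, and that motion is now vibration; zero-point energy and thermal enthalpy make up the other +3.5 kcal/mol of the correction. Over all 22,021 computed steps in which two molecules become one, whatever their class, none larger than 28 non-hydrogen atoms, the median of the corrections is +18.1 kcal/mol and four in five fall between +16.1 kcal/mol and +19.7 kcal/mol; for a similar step of a class not counted here: add 18.1 kcal/mol to its electronic reaction energy; margin 2.0 kcal/mol. That margin comes from the classes counted, most of them cycloadditions, and does not hold for every class: many steps that join two molecules add only about 15 kcal/mol. +16.6 kcal/mol is the median correction of 121 counted steps of this one class; four in five of them lie from +15.6 kcal/mol to +19.0 kcal/mol; this step lies inside that range. To estimate the reaction energy in free energy of a further step of this class, add 16.6 kcal/mol to its electronic reaction energy and allow 2.4 kcal/mol, as far as that range reaches from the median; the two margins come from how far the corrections scatter; the error of the level itself is in neither. For this step the count of molecules alone leads to -20.4 kcal/mol, the calculation to -21.7 kcal/mol: a gap of 1.3 kcal/mol, inside the count's margin of 2.0 kcal/mol. The class's rule on this step: -38.5 kcal/mol plus 16.6 kcal/mol gives -21.9 kcal/mol, 0.2 kcal/mol from the computed -21.7 kcal/mol, inside the class's margin of 2.4 kcal/mol; of the two the class's rule lands nearer.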